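In `C[C:1]([O:3][CH2:6][C:2](c1ccccc1F)=[CH2:5])=[S:9]>>C[C:1](=[O:3])[S:9][CH2:5][C:2](c1ccccc1F)=[CH2:6]`, a methyl group sits on C1, and an ortho-fluorophenyl group sits on C2, the carbon between the two methylene carbons C5 and C6. The fluorine stands on the ring carbon next to the one bonded to C2. The step drawn here, read from left to right, is a [3,3] rearrangement of an O-allylic thiono compound to the S-allylic thiolo compound, drawn as one step. The reactant carries at C1 the thiocarbonyl sulfur S9 and the oxygen O3, and O3 is joined to the methylene carbon C6. C6 is bonded to C2, and C2 holds a double bond to C5, the terminal methylene of the alkene. The product carries at C1 the carbonyl oxygen O3 and the sulfur S9, and S9 is joined to the methylene carbon C5. C5 is bonded to C2, and the terminal methylene of the alkene is C6. S9-C5 forms and is new on the product side; O3-C6 breaks and is gone from it. At C1, S9-C1 drops to a single bond and C1-O3 rises to a double bond. Within the allylic unit, C2-C5 drops to a single bond and C6-C2 rises to a double bond. A reaction energy is the difference between the reactant and the product, each at its lowest located minimum; the comparison is of electronic energies in the gas phase; the two levels differ in how the energy is computed, not in the structures: the geometries are those of B3LYP-D3(BJ)/def2-SVP. This step's reaction energy reads -11.8 kcal/mol at B3LYP-D3(BJ)/def2-SVP and -14.0 kcal/mol at B3LYP-D3(BJ)/def2-TZVP; that is a shift of -2.2 kcal/mol. Over 367 counted steps of this class, the median shift is -2.3 kcal/mol and eight of ten fall between -2.7 kcal/mol and -1.8 kcal/mol; this step is among those counted and lies inside that span. On a further step of the class, take 2.3 kcal/mol off the value at B3LYP-D3(BJ)/def2-SVP, and the result estimates that step's reaction energy at B3LYP-D3(BJ)/def2-TZVP, with a margin of 0.5 kcal/mol, that span's farthest reach from its median; the margin tells how well the one level can stand in for the other in this class, not how accurate either is. On this step: -11.8 kcal/mol less 2.3 kcal/mol gives -14.1 kcal/mol, against -14.0 kcal/mol at B3LYP-D3(BJ)/def2-TZVP; the two values lie 0.1 kcal/mol apart, inside the margin; taken over unchanged, the value at B3LYP-D3(BJ)/def2-SVP would lie 2.2 kcal/mol from the one at B3LYP-D3(BJ)/def2-TZVP.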